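The bonds to be made and broken are read off the drawn reaction: `C=[C:5]=[O:4].C[C:8](F)=[C:6]=O>>C=[C:5]1[O:4][C:6](=O)[C@@:8]1(C)F`. The step drawn here, read from left to right, is a [2+2] cycloaddition of two ketenes to a 4-alkylidene beta-lactone (the diketene type).

One partner, `C=[C:5]=[O:4]`, is the parent ketene: its chain runs from an unlabelled methylene end through C5 to O4, with a double bond on each side of C5. The other partner, `C[C:8](F)=[C:6]=O`, is a disubstituted ketene: C8 bears a methyl group and a fluorine atom and is double-bonded to C6, and C6 is in turn double-bonded to an unlabelled oxygen atom.

Two bonds form between the molecules. C8-C5 is a new carbon-carbon bond, and it joins the substituted end of one ketene to the central carbon of the other. C6-O4 is a new carbon-oxygen bond, and it joins the central carbon of the substituted ketene to the oxygen atom of the parent ketene. No bond breaks in the drawn change. C8-C6 drops to a single bond, and C5-O4 drops to a single bond. The methylene end of the parent ketene and the unlabelled oxygen atom on C6 remain doubly bonded as drawn.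

The product, `C=[C:5]1[O:4][C:6](=O)[C@@:8]1(C)F`, has a new four-membered ring of C5, O4, C6 and C8. The methylene group on C5 now stands outside this ring, and C6 is now a carbonyl carbon within it. C8, bonded to C5 and C6 and still bearing its methyl group and fluorine atom, is a stereocentre, drawn as a single configuration.

Both barriers count from the separated molecules, at B3LYP-D3(BJ)/def2-SVP in the gas phase, with geometries and harmonic frequencies of that level; in this class two molecules meet at the saddle point. The energy that vibrations keep at absolute zero, the zero-point energy, differs between starting point and saddle point: that difference is added. A correction of +1.7 kcal/mol leads from 13.1 kcal/mol in electronic energy to 14.8 kcal/mol with zero-point energy. Four in five of 272 counted reactions of the class show a correction from +0.8 kcal/mol to +1.9 kcal/mol, median +1.3 kcal/mol. What to try on a further reaction of the class: add 1.3 kcal/mol, allow a margin of 0.6 kcal/mol; at least four cases in five stayed inside that. 13.1 kcal/mol plus 1.3 kcal/mol makes 14.4 kcal/mol; computed: 14.8 kcal/mol; the gap, 0.4 kcal/mol, lies inside the margin.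

How often such an estimate holds was counted on some computed cases of the class; for further cases it may hold less often.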